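What has to be known before a single number is worth asking for? Only what is bonded to what. At the reactant end of the path stands `N#C[C@@H]([NH2:1])[CH2:3][CH2:4]O`, an open chain. The carbon that bears the cyano group also bears the amino nitrogen N1 and is joined to C3. C3 holds the hydrogen H3 and is joined to C4, the methylene carbon that carries the hydroxyl group. On the product side stand two species, `O[CH3:4]` and `N#C[C@H]1[NH2+:1][CH-:3]1`. The second is a ring of three atoms, drawn with a positive formal charge on N1 and a negative one on C3.

Four bonds tell the two sides apart. C3-C4 breaks and C3-H3 breaks. C4-H3 forms, which hands the hydrogen to the departing carbon. N1-C3 forms, which closes the ring. The whole change is `N#C[C@@H]([NH2:1])[CH2:3][CH2:4]O>>O[CH3:4].N#C[C@H]1[NH2+:1][CH-:3]1`.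

Three questions are open. How high is the climb? Where on the path does the transition state lie? Does the ring closure keep pace with the transfer of H3?

None of them can be taken up until the terms are fixed. For what follows, by bond order is meant the Wiberg bond order in the IAO basis. Likewise, energies are given in electronic energy at B3LYP-D3(BJ)/def2-SVP in the gas phase, unless something else is named, and a barrier is counted from the minimum at the reactant end of the path.

The place to look is the triangle of C3, C4 and H3, with the distance from N1 to C3 beside it. The calculation gives that at 26% of the stretch of the path in which the bonds change the electronic energy at B3LYP-D3(BJ)/def2-SVP in the gas phase is 92.0 kcal/mol above the minimum at the reactant end of the path, with N1-C3 at 2.31 Å (bond order 0.07), C4-H3 at 1.59 Å (0.16), C3-H3 at 1.13 Å (0.79), C3-C4 at 2.37 Å (0.62).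

The next thing to know is where the top of the path lies. According to the calculation, the transition state comes at 51% of the stretch of the path in which the bonds change. Is that a verdict on the bonds as well as on the position? The calculation adds that judged by how far the bond changes have come, the transition state is late.

How high is that top? The calculation gives a barrier of 100.6 kcal/mol in electronic energy above the minimum at the reactant end of the path at B3LYP-D3(BJ)/def2-SVP in the gas phase. A sceptic asks what a second method makes of the same geometries. It gives a barrier of 103.6 kcal/mol in electronic energy above the minimum at the reactant end of the path at ωB97M-V/def2-TZVP//B3LYP-D3(BJ)/def2-SVP in the gas phase.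

Now the question of pace. The hydrogen transfer and the ring closure both involve C3, and the drawn structures are silent on their sequence. From the bond orders, along the path N1-C3 lags behind C4-H3. Where does each of the two cross its midpoint? The calculation finds that C4-H3 is half changed at 40% of the stretch of the path in which the bonds change, while N1-C3 is half changed at 67% of that stretch.

What remains to be seen is the product end of the stretch. There the ring bond from N1 is the one to watch, along with the separation of C4 from C3. The calculation gives that at 97% of the stretch of the path in which the bonds change the electronic energy at B3LYP-D3(BJ)/def2-SVP in the gas phase is 91.8 kcal/mol above the minimum at the reactant end of the path, with N1-C3 at 1.68 Å (bond order 0.73), C4-H3 at 1.11 Å (0.91), C3-H3 at 2.07 Å (0.04), C3-C4 at 3.01 Å (0.03).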